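Groups on the reacting atoms, as drawn: `C=C/[CH:5]=[N+:7](\C)[CH2-:6].C[C:9]#[CH:2]>>C=C[C@@H:5]1[N:7](C)[CH2:6][CH:2]=[C:9]1C`. In the ylide `C=C/[CH:5]=[N+:7](/[CH2-:6])C`, C5 carries a vinyl group and N7 a methyl group, while C6 is a bare methylene end. N7 holds the formal positive charge and C6 the formal negative one. In the alkyne `[CH:2]#[C:9]C`, C9 carries a methyl group and C2 is the open end, with one hydrogen. As drawn, from left to right, this step is a 1,3-dipolar cycloaddition of an azomethine ylide to an alkyne. The product side is one neutral molecule, `C=C[C@H:5]1[C:9](C)=[CH:2][CH2:6][N:7]1C`, with a five-membered ring. Two bonds are new there. C5-C9 forms, tying the vinyl-bearing carbon to the methyl-bearing alkyne carbon. C6-C2 forms, tying the methylene end to the open end of the alkyne. As drawn, no bond breaks outright. C5-N7 drops to a single bond, and C9-C2 drops to a double bond. Both formal charges are gone in the product. C5 is now a stereocentre, drawn in one configuration. The two reaction energies told here are taken between the separate, relaxed molecules of the two sides, as the product side's energy less the reactant side's; the geometries, the harmonic frequencies and the energies all come from one level, B3LYP-D3(BJ)/def2-SVP in the gas phase; the class is one in which two molecules become one. This step has an electronic reaction energy of -77.0 kcal/mol; with zero-point energy it stands at -72.0 kcal/mol: a correction of +5.0 kcal/mol. Joining two molecules into one turns part of their free motion into vibrations; each vibration holds zero-point energy even at absolute zero, and the product side carries more of that energy. Leaving the class aside and counting all 22,029 computed steps in which two molecules become one, none larger than 28 non-hydrogen atoms, the correction has a median of +4.5 kcal/mol, and four in five lie between +3.4 kcal/mol and +5.6 kcal/mol; a step of an unknown class can go by this: add 4.5 kcal/mol to its electronic reaction energy, give or take 1.1 kcal/mol. That count is mostly of cycloadditions, though, and a whole class of any kind can lie outside its margin. Among 482 counted steps of this class the median correction is +4.8 kcal/mol; +4.2 kcal/mol to +5.8 kcal/mol holds four in five; the step told here stands inside that range. The finer rule puts the reaction energy with zero-point energy of a further step of the class at its electronic reaction energy plus 4.8 kcal/mol, margin 1.0 kcal/mol, that range's farthest reach from its median; both margins are on the correction between the two kinds of energy, neither on the level's own error. For this step the coarser estimate is -72.5 kcal/mol, the computed value -72.0 kcal/mol: 0.5 kcal/mol away, inside the coarser rule's margin of 1.1 kcal/mol. By the class's rule the estimate is -77.0 kcal/mol plus 4.8 kcal/mol, or -72.2 kcal/mol: a gap of 0.2 kcal/mol to the computed -72.0 kcal/mol, inside that rule's margin of 1.0 kcal/mol; here the class's rule comes nearer.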